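Trust nothing yet but the drawing: `C[c:10]1[n:1][cH:9][cH:7][n:6][n:2]1.CC(C)(C)[CH:5]=[CH2:8]>>CC(C)(C)[C@H:5]1[C@:10]2(C)[N:1]=[CH:9][C@@H:7]([N:6]=[N:2]2)[CH2:8]1`. What sits on the atoms that must bond? C10 carries a methyl group and stands between N1 and N2. C7 carries a hydrogen and has N6 and C9 as neighbours. The ring holding them is six-membered, with three nitrogens and three carbons. On the alkene, C5 bears the tert-butyl group and C8 is a methylene end. As drawn, from left to right, this step is a Diels-Alder reaction of an azine with an alkene. Two bonds form, C10-C5 and C7-C8, the alkene bond C5-C8 drops from double to single, and N2-N6 and N1-C9 are drawn double in the product.

What could one claim from this alone? The forecaster reasoned that the nitrogen-rich ring would be the electron-poor partner and that the alkene would be a weak donor. The forecaster expected that mismatch to push the barrier up. The tert-butyl group reaching the methyl-bearing C10 should add to it. The forecaster argued that C8 would be the more nucleophilic and more open end of the alkene. C7 should likewise be the ring end with less around it. C7-C8 should then change before C10-C5. The forecaster expected both bonds to form in one event with no intermediate, so the path should run in one stage. It pictured both forming bonds still long at the transition state, so that state should be central.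

Claims need testing. Energies are given in electronic energy at B3LYP-D3(BJ)/def2-SVP in the gas phase, unless something else is named, and a barrier is counted from the complex of the two partners. The bond orders are of Wiberg's kind, in the IAO basis and the charges are IAO charges.

How long are C10-C5 and C7-C8 near the start of the stretch? At 1% of the stretch of the path in which the bonds change the electronic energy at B3LYP-D3(BJ)/def2-SVP in the gas phase is 14.1 kcal/mol above the complex of the two partners, with C10-C5 at 2.74 Å (bond order 0.04), C7-C8 at 2.59 Å (0.06).

Where does the transition state lie? The transition state lies at 52% of the stretch of the path in which the bonds change. The blind forecast that the transition state would be central holds: the two forming bonds have made 43% of their change in bond order at the transition state, on average: by that measure (under 40% early, over 60% late) it is central; where it lies on the way, in per cent of the stretch, is another measure.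

How high is the climb to it? The calculation arrives at a barrier in electronic energy above the complex of the two partners at ωB97M-V/def2-TZVP//B3LYP-D3(BJ)/def2-SVP in the gas phase that comes to 31.1 kcal/mol. Beside it stands a barrier in electronic energy above the complex of the two partners at B3LYP-D3(BJ)/def2-SVP in the gas phase that comes to 29.1 kcal/mol. The blind forecast of 26.0 kcal/mol for the barrier in electronic energy above the complex of the two partners at B3LYP-D3(BJ)/def2-SVP in the gas phase was 3.1 kcal/mol too low.

And the sequence of C7-C8 and C10-C5? The blind forecast that C7-C8 would change before C10-C5 along the path has the numbers leaning its way: they put C7-C8 ahead, though not by enough on every measure for a firm call. As to the shape of the path, the forecast that the path would run in one stage holds: along the path the bonds change in one stage.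

How long are C10-C5 and C7-C8 once the stretch is almost spent? At 96% of the stretch of the path in which the bonds change the electronic energy at B3LYP-D3(BJ)/def2-SVP in the gas phase is 7.9 kcal/mol above the complex of the two partners, with C10-C5 at 1.82 Å (bond order 0.82), C7-C8 at 1.58 Å (0.93). Is that all? The point at 96% of that stretch is not the path's end: its energy stands 10.7 kcal/mol above the minimum at the product end of the path. The step has a reaction energy in electronic energy between the minima at the two ends of the path at B3LYP-D3(BJ)/def2-SVP in the gas phase that comes to -2.8 kcal/mol. With the geometries unchanged, a better level, ωB97M-V/def2-TZVP, gives this step a reaction energy of -9.1 kcal/mol.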